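A: How far does the barrier to opening a six-membered sulfur ring move when a 2-chlorophenyl group takes the place of a methoxycarbonyl group?

B: Draw me the two reactions.

A: The 2-chlorophenyl member is `Clc1ccccc1[C:8]1=[CH:2][CH:6]=[CH:7][CH2:1][S:3]1>>Clc1ccccc1[C:8](/[CH:2]=[CH:6]\[CH:7]=[CH2:1])=[S:3]`. The methoxycarbonyl member is `COC(=O)[C:8]1=[CH:2][CH:6]=[CH:7][CH2:1][S:3]1>>COC(=O)[C:8](/[CH:2]=[CH:6]\[CH:7]=[CH2:1])=[S:3]`.

B: Then S3-C1 breaks and the ring opens to a chain. What happens to the other bonds in the drawing?

A: S3-C8 rises to a double bond, and so do C1-C7 and C6-C2. C7-C6 and C2-C8 each drop to a single bond.

B: And where does the varied group sit?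

A: On C8, which is bonded to S3. The group is on an atom that gains a double bond to sulfur, and that atom stands next to the breaking bond. Nothing else differs between the two.

B: So there are two open questions. Does the group on C8 move the barrier, and does it alter the breaking of S3-C1 at the transition state? Start with the energy.

A: What follows is electronic energy at ωB97M-V/def2-TZVP on geometries from B3LYP-D3(BJ)/def2-SVP in the gas phase wherever nothing else is named, with each barrier counted from the reactant at its lowest located minimum. In the calculation, from the methoxycarbonyl member to the 2-chlorophenyl member the barrier in electronic energy above the reactant at its lowest located minimum at ωB97M-V/def2-TZVP//B3LYP-D3(BJ)/def2-SVP in the gas phase goes down by 2.6 kcal/mol, from 35.8 kcal/mol to 33.2 kcal/mol.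

B: Now the breaking bond. How far has S3-C1 come in each transition state?

A: Bond orders are Wiberg bond orders in the IAO basis, at B3LYP-D3(BJ)/def2-SVP. For this bond, the share of its change in bond order that S3-C1 has made at the transition state of the methoxycarbonyl member, 77%, and that at the transition state of the 2-chlorophenyl member, 75%, are about the same.

B: Early or late on the path?

A: As computed, the transition state is late in both members.

B: And where does the step end?

A: For the open chains, the reaction energy in electronic energy between the reactant and the product, each at its lowest located minimum at ωB97M-V/def2-TZVP//B3LYP-D3(BJ)/def2-SVP in the gas phase for the 2-chlorophenyl member, 19.3 kcal/mol, is lower than that for the methoxycarbonyl member, 25.3 kcal/mol.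

B: What do the barriers look like at the level of the geometries?

A: The calculation has it that the barrier in electronic energy above the reactant at its lowest located minimum at B3LYP-D3(BJ)/def2-SVP in the gas phase for the 2-chlorophenyl member, 26.1 kcal/mol, is lower than that for the methoxycarbonyl member, 28.5 kcal/mol.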